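The forecaster's first thought on seeing the structures was an insertion. I start there too, with what is drawn. I have `[C-:4]#[O+:1]` and `C[N:7](C)[C:6](=O)O`, and the product is `C[N:7](C)[C:4](=[O:1])[C:6](=O)O`. C4 ends up between N7 and C6. C4-C6 forms. N7-C4 forms. N7-C6 breaks. No metal is drawn, only the two molecules.

Now the forecaster's reasoning, before I look at anything calculated. The forecaster pictured a triangle of N7, C4 and C6 through which everything would have to pass. It reasoned that C4 should take electron density from the nitrogen lone pair while handing its own lone pair to C6. The forecaster judged carbon monoxide to be a poor electrophile and only a middling nucleophile. The forecaster thought the nitrogen would be a weak donor, since its lone pair should be spread into the carboxyl group. It reasoned that the bond to be cut would be a strong one with partial double character. The forecaster argued that the product should offer scant compensation, since its two carbonyl groups would sit side by side. The expected result was a barrier of very great height.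

Then the geometry. The forecaster reasoned that nitrogen should commit to C4 before C6 could leave, so N7-C4 was expected to be quite short at the saddle point. The forecaster expected N7-C6 to be stretched a good deal from its resting length. It reasoned that one bond would be largely made and the other only partly broken, while C4 would be passing from linear to bent. The forecaster concluded that the transition state should lie centrally between the two ends.

That is the forecast. Now I go through the calculation, one item at a time.

I fix the names: partner A is `[C-:4]#[O+:1]`, which bears O1 and C4, and partner B is `C[N:7](C)[C:6](=O)O`, which bears C6 and N7.

I take the triangle. N7, C4 and C6 form the three-membered ring at the saddle point, and O1 hangs outside it on C4. What does the nitrogen side look like? The optimised structure has N7-C4 measuring 1.80 Å at the transition state, against N7-C4 measuring 1.36 Å at the product end of the path. On that length, the blind forecast of 1.65 Å for N7-C4 at the transition state is 0.15 Å shorter than the calculated value and counts as a hit.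

Next the bond that has to go. It starts with N7-C6 measuring 1.37 Å at the reactant end of the path, and the saddle point shows N7-C6 measuring 1.61 Å at the transition state. The forecast of 1.85 Å for N7-C6 is 0.24 Å longer than the calculated value.

The third side of the triangle comes out with C4-C6 measuring 1.58 Å, and the path ends with C4-C6 measuring 1.54 Å at the product end of the path.

How far has each bond come? I need a convention: by bond order is meant the Wiberg bond order in the IAO basis, by charge the IAO charge, at B3LYP-D3(BJ)/def2-SVP. Then C4-C6 has covered 85% of the way to its product bond order at the transition state. On the nitrogen side, N7-C4 has covered 43% of the way to its product bond order, and N7-C6 has covered 44% of the way to its product bond order. By this measure N7-C4 is less far along than the largely made bond the forecaster expected, and only about level with N7-C6. Over the whole triangle, the three forming and breaking bonds have made 57% of their change in bond order on average. Where along the path does that put the saddle point? The blind forecast that the transition state would be central holds: the transition state is central.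

Now the cost. The convention for the energies: barriers are counted from the separated molecules; unless something else is named they are given in electronic energy, in the gas phase, at ωB97M-V/def2-TZVP//B3LYP-D3(BJ)/def2-SVP. I ask what each molecule pays to reach its shape in the triangle. In the calculation, the electronic distortion energy of partner A at B3LYP-D3(BJ)/def2-SVP in the gas phase, 1.3 kcal/mol, is smaller than that of partner B, 38.4 kcal/mol. The bookkeeping closes: the 1.3 kcal/mol of electronic energy to distort partner A, the 38.4 kcal/mol of electronic energy to distort partner B and the electronic interaction energy of 16.8 kcal/mol between them add up to the barrier of 56.5 kcal/mol in electronic energy above the separated molecules at B3LYP-D3(BJ)/def2-SVP in the gas phase.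

One item is left, the height itself. The computed climb is a barrier of 64.1 kcal/mol in electronic energy above the separated molecules at ωB97M-V/def2-TZVP//B3LYP-D3(BJ)/def2-SVP in the gas phase. Set against this, the blind forecast of 50.0 kcal/mol for the barrier in electronic energy above the separated molecules at ωB97M-V/def2-TZVP//B3LYP-D3(BJ)/def2-SVP in the gas phase lies 14.1 kcal/mol under the calculated value.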